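`C/[N:5]=[C:3](\C(F)(F)F)[O:4][c:2]1cccc(F)c1`

One bond has to be made, C2-N5, and one has to be broken, C2-O4, in `C/[N:5]=[C:3](\C(F)(F)F)[O:4][c:2]1cccc(F)c1>>C[N:5]([C:3](C(F)(F)F)=[O:4])[c:2]1cccc(F)c1`. As drawn, from left to right, this step is a Chapman rearrangement.

The reactant `C/[N:5]=[C:3](/[O:4][c:2]1cccc(F)c1)C(F)(F)F` is an aryl imidate. Its carbon C3 carries a trifluoromethyl group and stands between two heteroatoms, with a double bond to N5 and a single bond to O4. O4 is the bridge from C3 to a six-membered aromatic ring, which it enters at C2. N5 has two neighbours in this molecule: C3 and a methyl carbon. Along the chain from the ring, O4 and C3 lie between C2 and N5. The ring has one substituent, a fluorine, and one ring carbon separates the fluorine-bearing carbon from C2; the fluorine stands meta to C2.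

The product `C[N:5]([C:3](=[O:4])C(F)(F)F)[c:2]1cccc(F)c1` is an amide of trifluoroacetic acid whose nitrogen carries both the methyl group and the fluorophenyl ring. N5 has three neighbours here: C3, the methyl carbon and the ring carbon C2. O4 is bonded to C3 alone, as a carbonyl oxygen, and C3 is bonded to O4, N5 and the carbon of the trifluoromethyl group. C2 passes from O4 to N5. As drawn, O4-C3 rises to a double bond, and C3-N5 drops to a single bond.

By reaction energy is meant the difference between the reactant and the product, each at its lowest located minimum; one set of geometries, optimised at B3LYP-D3(BJ)/def2-SVP, serves both levels; the comparison is of electronic energies in the gas phase. This step's reaction energy reads -18.7 kcal/mol at B3LYP/def2-SVP and -21.0 kcal/mol at B3LYP-D3(BJ)/def2-SVP: a shift of -2.3 kcal/mol. Among the 151 steps counted for this class, the same change of level shifts the reaction energy by -2.4 kcal/mol in the median, by -3.4 kcal/mol to -1.7 kcal/mol in eight of ten; not among those counted, this step lies inside that span. As to a further step of the class, take 2.4 kcal/mol off the value at B3LYP/def2-SVP, and the result estimates that step's reaction energy at B3LYP-D3(BJ)/def2-SVP, give or take 1.0 kcal/mol (how far that span reaches from its median); that margin is on the change of level alone. Worked on this step, -18.7 kcal/mol less 2.4 kcal/mol makes -21.1 kcal/mol; the calculation at B3LYP-D3(BJ)/def2-SVP has -21.0 kcal/mol, a gap of 0.1 kcal/mol, inside the margin; if the 2.4 kcal/mol is left out, the gap comes to 2.3 kcal/mol.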